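A: Start with what the drawing shows: `CS/[CH:9]=[CH:1]/[O:4][CH2:8][CH:3]=[CH2:7]`. C9 carries a methylthio group and is double-bonded to C1. C1 bears the ether oxygen O4, and O4 is joined to C8, a methylene group. C8 is bonded to C3, and C3 is double-bonded to C7, the terminal methylene. The allyl part carries no substituent at C3 or C7.

B: Which bonds have to change?

A: The whole change is `CS/[CH:9]=[CH:1]/[O:4][CH2:8][CH:3]=[CH2:7]>>CS[C@H:9]([CH2:7][CH:3]=[CH2:8])[CH:1]=[O:4]`. C9-C7 forms and O4-C8 breaks. C1-O4 rises to a double bond, and C9-C1 drops to a single bond. At the other end of the array, C8-C3 rises to a double bond and C3-C7 drops to a single bond. C1 ends up as an aldehyde carbon, and C9 becomes a stereocentre bearing sulfur, C1 and C7.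

B: So where is the fork, if the bonds are the same on both paths?

A: In the shape. C9, C1, O4, C8, C3 and C7 form a ring of six atoms at the transition state, a chair on one path and a boat on the other. The chair path leads to `[CH2:8]=[CH:3][CH2:7][C@H:9]([CH:1]=[O:4])SC` and the boat path to `[CH2:8]=[CH:3][CH2:7][C@@H:9]([CH:1]=[O:4])SC`. These two structures are mirror images, but the hand drawn at C9 is arbitrary: the reactant is achiral, so each path gives both enantiomers.

B: What should the two shapes do, judging from the structures alone?

A: The forecaster reasoned that a chair would keep the two halves of the array staggered. It thought that the forming and breaking bonds would stand well apart there. A boat should bring C1 and C3 face to face across the ring and eclipse their hydrogens. The two pi systems would also sit close in that shape, with repulsion and no bonding to make up for it. The forecaster argued that the methylthio group would act alike in both shapes. The forecaster expected that the chair would have the lower barrier, with the boat clearly above it.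

B: What does the calculation give for the two heights?

A: Unless something else is named, an energy here is an electronic energy at ωB97M-V/def2-TZVP on geometries from B3LYP-D3(BJ)/def2-SVP in the gas phase, and a barrier is counted from the reactant at its lowest located minimum. Taking the two paths in turn, the blind forecast that the chair path would have the lower barrier holds: the barrier in electronic energy above the reactant at its lowest located minimum at ωB97M-V/def2-TZVP//B3LYP-D3(BJ)/def2-SVP in the gas phase on the boat path, 37.9 kcal/mol, is higher than that on the chair path, 32.9 kcal/mol. As to the size of the separation, the blind forecast of 6.0 kcal/mol for the gap by which the chair path would lie below the other, both barriers taken in electronic energy above the reactant at its lowest located minimum at ωB97M-V/def2-TZVP//B3LYP-D3(BJ)/def2-SVP in the gas phase, came out 1.0 kcal/mol too large, which counts as a hit.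

B: Then state where the two paths stand.

A: The chair path is favoured over the boat path, of the paths computed, and the barrier in electronic energy above the reactant at its lowest located minimum at ωB97M-V/def2-TZVP//B3LYP-D3(BJ)/def2-SVP in the gas phase of the chair path lies 5.0 kcal/mol below that of the boat path.

B: And the products of the two paths?

A: For these, the reaction energy in electronic energy between the separate, relaxed molecules of the two sides at ωB97M-V/def2-TZVP//B3LYP-D3(BJ)/def2-SVP in the gas phase on the boat path, -18.4 kcal/mol, and that on the chair path, -18.4 kcal/mol, are about the same.

B: Now the transition states themselves. Where on the path does each one stand, and how far has each bond got?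

A: The charges are IAO charges and the bond orders are of Wiberg's kind, in the IAO basis, at B3LYP-D3(BJ)/def2-SVP. The transition state is central in both paths. Turning to the forming and the breaking bond, at the chair transition state, C9-C7 is less advanced than O4-C8, and O4-C8 is further along than C9-C7 at the boat transition state.

B: How evenly does the change run around each ring?

A: One measure of that is the synchronicity: the synchronicity at the chair transition state, 0.66, is larger than that at the boat transition state, 0.55.

B: What about the shares of bond change and the charges on the ring atoms?

A: The two paths are about the same in the mean share of their change in bond order that the two forming and breaking bonds have made, the charge on C9, the charge on O4, the charge on C8 and the charge on C7, all at the transition state.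

B: And the barriers on the level of the geometries?

A: There, the barrier in electronic energy above the reactant at its lowest located minimum at B3LYP-D3(BJ)/def2-SVP in the gas phase on the chair path, 26.5 kcal/mol, is lower than that on the boat path, 30.1 kcal/mol.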